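From `COC(=O)[c:3]1c(=O)o[cH:2][cH:9][cH:7]1.CS/[CH:1]=[CH:5]/C>>COC(=O)[C@@:3]12C(=O)O[C@@H:2]([CH:9]=[CH:7]1)[C@H:5](C)[C@H:1]2SC`, the bonds to make are C3-C1 and C2-C5, and the list of bonds to break stays empty. The step drawn here, read from left to right, is a Diels-Alder reaction of a 2-pyrone with an alkene.

The pyrone is a six-membered ring of C3, C7, C9, C2, the ring oxygen and the lactone carbonyl carbon. C3 is bonded to that carbonyl carbon and also carries a methyl ester group, giving it two carbonyl groups attached directly as drawn. C2 is bonded to the ring oxygen. C2, C9 and C7 each carry one hydrogen. The reacting ends of the pyrone are C3 and C2, with C7 and C9 between them. The alkene is open-chain, with its double bond between C1 and C5. C1 carries a methylthio group and one hydrogen, C5 a methyl group and one hydrogen, and the two groups stand trans across that double bond. C3 bonds to the sulfur-bearing end, C2 to the methyl-bearing end. C3-C7 drops to a single bond, C9-C2 drops to a single bond, C1-C5 drops to a single bond, and C7-C9 rises to a double bond.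

New in the product is a six-carbon ring, C3, C7, C9, C2, C5, C1, spanned from C3 to C2 by the lactone bridge of carbonyl carbon and ring oxygen. C3 is now a quaternary carbon bearing the ester group, the lactone carbonyl carbon, C7 and C1. C2 bears its hydrogen, the ring oxygen, C9 and C5.

Counted from the separated molecules: electronic energies, gas phase, geometries from B3LYP-D3(BJ)/def2-SVP throughout. The barrier of this step: 9.1 kcal/mol at B3LYP-D3(BJ)/def2-SVP; 13.6 kcal/mol at B3LYP-D3(BJ)/def2-TZVP; the move, +4.5 kcal/mol. Eight of ten of the 31 steps of its class computed alike show a move between +4.1 kcal/mol and +6.2 kcal/mol, with a median of +4.9 kcal/mol: this step lies inside that span. A next step of this class computed alike: its barrier at B3LYP-D3(BJ)/def2-SVP plus the class's median, give or take 1.3 kcal/mol, is what to expect at B3LYP-D3(BJ)/def2-TZVP: it held in eight of ten or more of these steps. This step's own sum, 14.0 kcal/mol, misses its barrier at B3LYP-D3(BJ)/def2-TZVP by 0.4 kcal/mol: within the allowance.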